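Two bonds have to be made in `CC[N:3]=[N+:6]=[N-:7].CCS(=O)(=O)[C:2]#[N:4]>>CCS(=O)(=O)[c:2]1[n:3](CC)[n:6][n:7][n:4]1`: N3-C2 and N7-N4, and the drawing marks none for breaking. Start with what can be read off the structures. The azide `CC[N:3]=[N+:6]=[N-:7]` is a chain of three nitrogens, N3, N6 and N7, with an ethyl group on N3. N3 is double-bonded to N6 and N6 to N7, with the positive formal charge on N6 and the negative one on N7. The nitrile `CCS(=O)(=O)[C:2]#[N:4]` has its carbon C2 triple-bonded to N4 and joined on its other side to the sulfur of an ethylsulfonyl group. That sulfur also carries two oxygens.

As drawn, from left to right, this step is a 1,3-dipolar cycloaddition of an organic azide to a nitrile.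

N3 has to reach C2 and N7 has to reach N4. The product `CCS(=O)(=O)[c:2]1[n:3](CC)[n:6][n:7][n:4]1` is a five-membered ring of four nitrogens and one carbon. Walking round it, C2 is bonded to N3, N3 to N6, N6 to N7, N7 to N4 and N4 back to C2. N3 keeps its ethyl group and C2 keeps the ethylsulfonyl group, so these two groups end up on neighbouring ring atoms. C2-N4 and N6-N7 stay in the ring as links between the same atoms.

Two things matter to anyone planning this reaction: the height of the pass between the two ends of the path, and where on the path that pass lies. For the energies, barriers are counted from the complex of the two partners; unless something else is named they are given in electronic energy, in the gas phase, at B3LYP-D3(BJ)/def2-SVP. For the bonds, the bond orders are of Wiberg's kind, in the IAO basis.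

On the climb, the pairs to watch are N3 with C2 and N7 with N4: at 24% of the stretch of the path in which the bonds change the electronic energy at B3LYP-D3(BJ)/def2-SVP in the gas phase is 11.4 kcal/mol above the complex of the two partners, with N3-C2 at 2.06 Å (bond order 0.24), N7-N4 at 2.50 Å (0.12).

Where does the transition state lie? The transition state lies at 39% of the stretch of the path in which the bonds change. How far have the bond changes come at that point? Judged by how far the bond changes have come at the transition state, 26% on average (under 40% early, over 60% late), the transition state is early; the per cent of the stretch says where it lies on the way, which is another measure. And how high is the pass? The calculation puts it at a barrier of 14.0 kcal/mol in electronic energy above the complex of the two partners at B3LYP-D3(BJ)/def2-SVP in the gas phase. Right beside it stands a barrier of 18.8 kcal/mol in electronic energy above the complex of the two partners at ωB97M-V/def2-TZVP//B3LYP-D3(BJ)/def2-SVP in the gas phase. Along the path the bonds change in one stage.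

Past the pass, the same two pairs are still the ones to watch: at 97% of the stretch of the path in which the bonds change the electronic energy at B3LYP-D3(BJ)/def2-SVP in the gas phase is 27.4 kcal/mol below the complex of the two partners, with N3-C2 at 1.37 Å (bond order 1.21), N7-N4 at 1.48 Å (1.16). At 97% of that stretch the path is not yet at its end: the energy there lies 8.3 kcal/mol above the minimum at the product end of the path. The step comes out with a reaction energy of -35.7 kcal/mol in electronic energy between the minima at the two ends of the path at B3LYP-D3(BJ)/def2-SVP in the gas phase.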